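How high is the barrier for this ring to swing past its neighbour? The place to begin is the drawing: `Clc1c[cH:10][c:8](-[c:4]2[n:1]cc(c[c:2]2-[c:9]2[cH:7]cc(Cl)cc2)C(NN2CCCCC2)=O)[c:5]([Cl:6])c1`. Behind the energies and geometries stands a neural network potential named OrbMol v2. Read the molecule from its centre. The central ring is a pyridine with its nitrogen at N1. It holds a chlorinated phenyl ring at C4 through C8 and another chlorinated phenyl ring at C2 through C9. Elsewhere on the pyridine sits a carbonyl, and the amide nitrogen on that carbonyl is bonded to the nitrogen of a piperidine ring. That amide arm stands away from the moving part, the bond C8-C4. No bond forms or breaks: this is a turn around the bond between two aromatic rings, through the flat form. Now look at the atoms that flank this bond, for these are the edges that have to slide past one another. Around C8-C4, C10 bears a hydrogen, C5 bears a chlorine, N1 is bare and C2 bears an aryl ring.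

The drawing leaves some questions open. Which edge passes which neighbour? How do the ring planes turn along the way? How near does the chlorine come to N1? Does the ring at C2 sit still during the passage? Does the bond itself give way? What does the whole climb cost?

Take them in order. At the saddle point C5 faces N1 and C10 faces C2. The passage with C5 facing C2 was not computed. At the saddle point the torsion C5-C8-C4-C2 comes to 180°. The angle between the two ring planes is about 70° in the first minimum, 0° at the saddle and about 70° in the second minimum. Where C5 passes N1, the nearest approach is Cl6···N1 at 2.81 Å. Where C10 passes C2, H10···C9 closes to 2.15 Å in the transition state. C2-C9 turns as well on the way. C8-C4 stands at 1.50 Å in the transition state, against 1.49 Å in the first minimum and 1.49 Å in the second minimum. The angle C10-C8-C4 runs from 120° in the first minimum to 121° at the saddle point and to 120° in the second minimum. The potential stands in for ωB97M-V/def2-TZVPD. Now turn from the shape to the energies, with one word on the scale first. Gas-phase electronic energy is meant, measured from the first minimum, unless said otherwise. From the first minimum the climb takes a 13.3 kcal/mol barrier in electronic energy. A single starting conformer underlies the barrier. The same climb amounts to a barrier of 13.9 kcal/mol in free energy at 298 K, low modes after Grimme. End minus start is 0.2 kcal/mol in electronic energy, too little to call one the lower. The free energy of the step at 298 K comes to 0.2 kcal/mol.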